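Reading `O=C1CC[N+:8](=[CH2:3])[N-:9]1.C=CC[CH:6]=[CH2:5]>>C=CC[C@@H:6]1[N:9]2C(=O)CC[N:8]2[CH2:3][CH2:5]1`, the bonds to make are C3-C5 and N9-C6. The step drawn here, read from left to right, is a 1,3-dipolar cycloaddition of an azomethine imine to an alkene. No bond on the drawing breaks: C3-N8 drops to a single bond, and C5-C6 drops to a single bond. The azomethine imine `[CH2:3]=[N+:8]1CCC(=O)[N-:9]1` is a five-membered ring of N8, N9, a carbonyl carbon and two methylene carbons. N9 carries the negative charge and is bonded to N8 and the carbonyl carbon. N8 carries the positive charge and holds C3, a methylene carbon outside the ring, by a double bond. The alkene partner `C=CC[CH:6]=[CH2:5]` is a chain of five carbons with a double bond at each end and one methylene carbon between the two. In the reacting double bond, C5 is the terminal methylene carbon, while C6 carries one hydrogen and the allyl group. What is new in the product `C=CC[C@H:6]1[CH2:5][CH2:3][N:8]2CCC(=O)[N:9]12` is a second five-membered ring, made of N8, N9, C6, C5 and C3, which shares N8 and N9 with the old ring. Both nitrogens are neutral there, and C6 is a stereocentre bearing hydrogen, the allyl group, N9 and C5. Geometries from B3LYP-D3(BJ)/def2-SVP; on them electronic energies in the gas phase, barriers from the separated molecules. From M06-2X/def2-TZVP to ωB97M-V/def2-TZVP this step's barrier goes from 8.8 kcal/mol to 8.0 kcal/mol: by -0.8 kcal/mol. In its class the 339 steps computed alike have a median move of -0.7 kcal/mol; eight of ten of those steps lie between -1.2 kcal/mol and -0.1 kcal/mol: this step lies inside that span. The barrier at ωB97M-V/def2-TZVP of a next step computed alike is estimated by its barrier at M06-2X/def2-TZVP with the class's median added, give or take 0.6 kcal/mol: eight of ten or more of the counted steps lay inside. Taken as it is, this step's barrier at M06-2X/def2-TZVP misses the one at ωB97M-V/def2-TZVP by 0.8 kcal/mol; the sum comes to 8.1 kcal/mol with the median, 0.1 kcal/mol away: within the allowance. This step is one of the 339 steps counted.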